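`[Pd+:3](<-[OH:6][B-:4]1([c:5]2ccc(cc2)F)OCCO1)([c:1]1ncoc1-c1cn(c2c1cccc2)CC(=O)OCC)<-[P:2](C(C)(C)C)(C(C)(C)C)C(C)(C)C>>[Pd:3](<-[P:2](C(C)(C)C)(C(C)(C)C)C(C)(C)C)(<-[OH:6][B:4]1OCCO1)([c:5]1ccc(cc1)F)[c:1]1ncoc1-c1c2c(cccc2)n(c1)CC(=O)OCC` Starting from the ethyl ester at one end of the drawing, a methylene group leads to the indole nitrogen, and the indole carries an oxazole ring that reaches the metal through C1, giving Pd3 its azolyl ligand. The phosphine is tri-tert-butylphosphine, bound through P2. The hydroxyl oxygen O6 gives its electrons to Pd3 and is also bonded to B4, the anionic boron of a boronate. B4 sits in a ring with two further oxygens and an ethylene bridge, and it also holds the fluorophenyl group. At the start C5 is bound to B4 and already reaches the fourth site on Pd3. The step is an aryl transfer from boron to palladium (a transmetalation). Pd3-C5 forms and C5-B4 breaks. The origin of energies and structures is OrbMol v2 (a neural network potential).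

The forecaster read palladium as a cationic centre with the boronate hydroxyl as a dative link, and saw the ipso carbon already leaning into the open site opposite the phosphine, with no ligand needing to leave. It judged the electron-rich boronate carbon a good nucleophile toward the cationic metal, with the aryl ring able to tilt its π cloud onto palladium. From this it pictured a low barrier, kept from vanishing by the strain of the ring through Pd3, O6, B4 and C5 and by the crowding from the tert-butyl groups. It placed the saddle early to central, with the forming bond already near a normal length and the breaking bond only moderately stretched. For the end it counted a neutralised charge separation, a strong metal-aryl bond and a planar neutral boron with oxygen donation as gains. It took the aryl group sitting cis to the azolyl carbon and opposite the phosphine as the penalty, and still called the step clearly exothermic.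

The potential was fitted to ωB97M-V/def2-TZVPD. Turning to the calculated path, the geometry comes first. Pd3-C5 runs from 2.36 Å through 2.14 Å at the saddle to 2.03 Å. For the forming bond at the transition state the forecast came to 2.20 Å, 0.06 Å too long. C5-B4 goes from 1.63 Å at the start to 1.98 Å at the transition state. For the breaking bond at the transition state the forecast stood at 1.90 Å, 0.08 Å too short. Around Pd3, C5 faces P2 and O6 faces C1 at the saddle. The remaining bonds and angles complete the picture. The angle C1-Pd3-C5 passes from 99° at the start to 85° at the transition state and to 79° at the end. The total of the angles between the oxygens at B4 reads 341° in the transition structure, against 324° at the start and 360° at the end. At the transition state B4-O6 reads 1.45 Å; it is 1.55 Å at the start and 1.38 Å at the end. Pd3-P2 is 2.41 Å at the saddle, against 2.35 Å at the start and 2.48 Å at the end. Gas-phase electronic energy is meant, measured from the starting form. The calculation puts the step at an 8.4 kcal/mol barrier. The path began from a single initial conformer. On the barrier the forecaster offered 9.0 kcal/mol, which is 0.6 kcal/mol too high. The end lies 2.9 kcal/mol below the start. That leaves a return barrier of 11.3 kcal/mol. On the end minus the start the forecaster named -18.0 kcal/mol, which is 15.1 kcal/mol too low. Only this step of the coupling was computed, starting from the bound boronate.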